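An enol oxygen bearing silicon and an imine nitrogen bearing a methyl group are the two reacting ends of the reaction as drawn: `CCC(=O)[C:4](/[CH:5]=[N:8]/C)=[CH:2]/[O:9][SiH:1](C)C>>CCC(=O)/[C:4](=[CH:5]/[N:8](C)[SiH:1](C)C)[CH:2]=[O:9]`. The step drawn here, read from left to right, is a 1,5-shift of a silyl group from oxygen to nitrogen. In the reactant, Si1 carries one hydrogen and two methyl groups and is bonded to O9. O9 stands on C2, a carbon that bears one hydrogen and is double-bonded to C4. Besides C2, C4 carries two carbon substituents: the propanoyl group, a ketone with an ethyl end, and C5, the imine carbon, which bears one hydrogen and is double-bonded to N8. Two bonds to silicon change: O9-Si1 breaks and N8-Si1 forms. Along the chain between the oxygen and the nitrogen, C2-O9 rises to a double bond, N8-C5 drops to a single bond and C4-C2 drops to a single bond. In the product, N8 bears Si1 beside its methyl group, C2 is an aldehyde carbon with O9 as its oxygen, and C4 is double-bonded to C5. One level throughout, B3LYP-D3(BJ)/def2-SVP, gas phase, geometries and harmonic frequencies included; in this class one molecule passes through the saddle point; each barrier is taken from the reactant at its lowest located minimum. The zero-point energy is the vibrational energy left at absolute zero; the saddle point's share less the starting point's is added to the electronic barrier. This step's barrier is 2.0 kcal/mol in electronic energy and 2.5 kcal/mol with zero-point energy: a correction of +0.5 kcal/mol. +0.5 kcal/mol is the median correction over 65 of the class's steps, and +0.3 kcal/mol to +0.8 kcal/mol holds four in five of them; the step told here lies inside that range. An estimate for a further step of the class: its electronic barrier and 0.5 kcal/mol on top, give or take 0.3 kcal/mol; at least four counted steps in five bear that out. Here: 2.5 kcal/mol by the sum, 2.5 kcal/mol by the calculation: 0.0 kcal/mol apart, inside the margin.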